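The alkene `C/[CH:6]=[CH:2]/OC` carries a methoxy group on C2 and a methyl group on C6, and the chain `[N-:4]=[N+:5]=[O:3]` ends in N4 on one side and O3 on the other, with N5 in the middle. With labels, the step reads `[N-:4]=[N+:5]=[O:3].CO/[CH:2]=[CH:6]/C>>CO[C@H:2]1[N:4]=[N:5][O:3][C@@H:6]1C`. The step drawn here, read from left to right, is a 1,3-dipolar cycloaddition of nitrous oxide to an alkene. Two bonds form, O3-C6 and N4-C2, and they close a five-membered ring of C2, C6, O3, N5 and N4. In the drawing, C6-C2 drops to a single bond, and O3-N5 drops to a single bond as well. The methoxy group ends up on the ring carbon bonded to nitrogen, the methyl group on the ring carbon bonded to oxygen.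

From the structures, nitrous oxide should be a reluctant partner. Its central nitrogen should resist the bending that the ring requires, and its frontier orbitals were expected to lie far from those of an alkene. These two effects should push the barrier up. The forecaster reasoned that the methoxy group on C2 would raise the occupied frontier orbital of the alkene, and that this would lower the barrier from that of an unactivated alkene. The forecaster argued that two new sigma bonds should outweigh the lost pi bonds, but that the weak ring nitrogen-oxygen bond should limit the gain.

For the energies below, the level is ωB97M-V/def2-TZVP//B3LYP-D3(BJ)/def2-SVP in the gas phase, the energies are given in electronic energy and a barrier is counted from the separated molecules, unless something else is named. The saddle point of the step carries a 31.1 kcal/mol barrier above the separated molecules, in electronic energy at ωB97M-V/def2-TZVP//B3LYP-D3(BJ)/def2-SVP in the gas phase. The blind forecast of 23.0 kcal/mol for the barrier in electronic energy above the separated molecules at ωB97M-V/def2-TZVP//B3LYP-D3(BJ)/def2-SVP in the gas phase lies 8.1 kcal/mol under the calculated value.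

The same saddle point also carries a 32.4 kcal/mol barrier above the complex of the two partners, in electronic energy at ωB97M-V/def2-TZVP//B3LYP-D3(BJ)/def2-SVP in the gas phase. Counted from the complex of the two partners the barrier in electronic energy at B3LYP-D3(BJ)/def2-SVP in the gas phase is 2.5 kcal/mol higher than counted from the separated molecules. Keep basis-set superposition in mind: with a double-zeta basis, partners that sit close use each other's basis functions, so the complex and the saddle point both come out a few kcal/mol too low relative to the separated molecules.

The zero is one choice, and the level of theory is the next. On the geometries optimised at B3LYP-D3(BJ)/def2-SVP, the saddle point's and those of the minima on both sides, the barrier in electronic energy above the separated molecules in the gas phase comes to 25.6 kcal/mol at B3LYP-D3(BJ)/def2-SVP, 27.7 kcal/mol at B3LYP/6-31G(d), 30.4 kcal/mol at M06-2X/6-311+G(d,p), 30.9 kcal/mol at ωB97X-D/def2-SVP and 31.1 kcal/mol at ωB97M-V/def2-TZVP. Taken level by level, set against B3LYP-D3(BJ)/def2-SVP, B3LYP/6-31G(d)//B3LYP-D3(BJ)/def2-SVP raises the barrier, counted from the separated molecules, by 2.1 kcal/mol; both barriers are in electronic energy in the gas phase. Next in the series, set against B3LYP-D3(BJ)/def2-SVP, M06-2X/6-311+G(d,p)//B3LYP-D3(BJ)/def2-SVP raises the barrier, counted from the separated molecules, by 4.8 kcal/mol; both barriers are in electronic energy in the gas phase. The third comparison runs the same way: set against B3LYP-D3(BJ)/def2-SVP, ωB97X-D/def2-SVP//B3LYP-D3(BJ)/def2-SVP raises the barrier, counted from the separated molecules, by 5.3 kcal/mol; both barriers are in electronic energy in the gas phase.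

The path then ends in the product. The step has a -11.1 kcal/mol reaction energy between the minima at the two ends of the path, in electronic energy at ωB97M-V/def2-TZVP//B3LYP-D3(BJ)/def2-SVP in the gas phase. The geometry's own level gives a -4.4 kcal/mol reaction energy between the minima at the two ends of the path, in electronic energy at B3LYP-D3(BJ)/def2-SVP in the gas phase. The two sides also show a -12.5 kcal/mol reaction energy between the separate, relaxed molecules of the two sides, in electronic energy at ωB97M-V/def2-TZVP//B3LYP-D3(BJ)/def2-SVP in the gas phase. The blind forecast of -13.0 kcal/mol for the reaction energy in electronic energy between the separate, relaxed molecules of the two sides at ωB97M-V/def2-TZVP//B3LYP-D3(BJ)/def2-SVP in the gas phase lies 0.5 kcal/mol under the calculated value and counts as a hit.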